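Let's start with what the forecaster could see, and what it could not. It saw the structures, the list of bonds that change, the level and the medium, and it saw no number of the calculation. You are in the same seat for the next few minutes, so here is the step as drawn: `FC(F)[C:9]#[N+:7][S-:3].COC(=O)[C:4](SC)=[CH2:6]>>COC(=O)[C@:4]1(SC)[S:3][N:7]=[C:9](C(F)F)[CH2:6]1`. The step drawn here, read from left to right, is a 1,3-dipolar cycloaddition of a nitrile sulfide to an alkene. Partner A is `FC(F)[C:9]#[N+:7][S-:3]`, which bears S3, N7 and C9, and partner B is `[CH2:6]=[C:4](SC)C(=O)OC`, which bears C4 and C6.

What can you read off directly? Go through partner A from one end. The difluoromethyl group sits on C9, C9 is bonded to N7, and N7 is bonded to S3, with a formal plus on nitrogen and a formal minus on sulfur. In partner B, C4 bears the ester group and the methylthio group and is doubly bonded to the methylene carbon C6. Now look at the product. It has a five-membered ring that holds one sulfur, one nitrogen and three carbons. Two bonds form, C9-C6 and S3-C4.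

So what does a forecaster do with that? Take the new bonds first. The forecaster reasoned that the bare methylene end C6 should reach the electrophilic carbon C9 most readily. It mistakenly expected the ester on C4 to make C6 the more nucleophilic end for that purpose (the ester is a π acceptor that makes C6 more electrophilic, and the π donor is the methylthio group). C9-C6 should then be the leading bond and clearly short at the transition state. The forecaster reasoned that a large atom reaching a substituted carbon should lag well behind. That S3-C4 contact should therefore be long at the transition state.

Where on the path should the saddle point lie? The forecaster judged partner A a high-energy species and the ring closure strongly exothermic. It concluded that the transition state should be early.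

And the height of the climb? The forecaster expected a free-energy barrier built from an electronic part and a cost for the translational and rotational freedom lost when two molecules come together at room temperature.

Now the calculation, one item at a time. It locates a saddle point with a single imaginary frequency of 227i cm-1, and the path runs in one stage.

Begin with C9-C6. The path finishes with a C9-C6 distance of 1.51 Å at the product end of the path, and the saddle point has a C9-C6 distance of 2.25 Å at the transition state. The forecast of 2.22 Å for C9-C6 is 0.03 Å shorter than the calculated value and counts as a hit.

Then S3-C4. The product end gives an S3-C4 distance of 1.87 Å at the product end of the path, and the saddle point has an S3-C4 distance of 3.36 Å at the transition state. The forecast of 2.68 Å for S3-C4 is 0.68 Å shorter than the calculated value.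

What is moving as you cross the saddle? Of the stretching of the two forming bonds in the imaginary mode, C9-C6 makes up 90%. Of the stretching of the two forming bonds in the imaginary mode, S3-C4 makes up 10%.

Next, leave distances and count electrons. By bond order is meant the Wiberg bond order in the IAO basis, by charge the IAO charge, at B3LYP-D3(BJ)/def2-SVP. The saddle point has a C9-C6 bond order of 0.23 at the transition state and an S3-C4 bond order of 0.09. Inside the two partners, you find a C9-N7 bond order of 2.20 and a C6-C4 bond order of 1.61. On the sequence, along the path S3-C4 lags behind C9-C6.

How far have the new bonds come? C9-C6 stands at 23% of its change in bond order at the transition state, and S3-C4 stands at 10% of its change in bond order. The two forming bonds have made 16% of their change in bond order on average. The blind forecast that the transition state would be early holds: the saddle point is early.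

How much charge has crossed between the partners at that point? Partner A has taken up 0.04 e of charge at the transition state, and partner B has given up 0.04 e of charge at the transition state.

That leaves the height of the climb. Barriers are counted from the separated molecules; unless something else is named they are given in free energy (low modes after Grimme, 1 atm), in the gas phase, at ωB97X-D/def2-TZVP//B3LYP-D3(BJ)/def2-SVP. What does a continuum around the molecules do first of all? Going from the gas phase to the SMD (solvation model based on density) continuum model of toluene at B3LYP-D3(BJ)/def2-SVP, in electronic energy, raises the barrier, counted from the separated molecules, by 1.7 kcal/mol. For the other medium, going from the gas phase to the SMD (solvation model based on density) continuum model of acetonitrile at B3LYP-D3(BJ)/def2-SVP, in electronic energy, raises the barrier, counted from the separated molecules, by 2.3 kcal/mol.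

Back now to the isolated molecules, and to the functionals side by side. With the saddle point and the minima on both sides kept as optimised at B3LYP-D3(BJ)/def2-SVP, the barrier in free energy (low modes after Grimme, 1 atm) above the separated molecules in the gas phase comes to 7.3 kcal/mol at B3LYP-D3(BJ)/def2-SVP, 11.3 kcal/mol at B3LYP-D3(BJ)/def2-TZVP, 12.8 kcal/mol at M06-2X/6-31G(d), 15.0 kcal/mol at M06-2X/def2-TZVP and 16.3 kcal/mol at ωB97X-D/def2-TZVP. The blind forecast of 23.5 kcal/mol for the barrier in free energy (low modes after Grimme, 1 atm) above the separated molecules at ωB97X-D/def2-TZVP//B3LYP-D3(BJ)/def2-SVP in the gas phase lies 7.2 kcal/mol over the calculated value.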